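Start at the reactant end of the path, and accept only what the structures themselves show. The reaction as drawn is `[CH2:4]=[N+:2]=[N-:7].C/[CH:6]=[CH:9]/C1CCCC1>>C[C@@H:6]1[N:7]=[N:2][CH2:4][C@H:9]1C1CCCC1`. Two separate molecules stand on the left. In `[CH2:4]=[N+:2]=[N-:7]` the carbon C4 is double-bonded to N2, which carries the formal positive charge, and N2 is double-bonded to the terminal N7, which carries the formal negative charge. In `C/[CH:6]=[CH:9]/C1CCCC1` the carbons C6 and C9 share a double bond; C6 bears a methyl group and C9 bears a cyclopentyl ring. At this end C4 and C9 are unconnected, and so are N7 and C6.

As drawn, from left to right, this step is a 1,3-dipolar cycloaddition of a diazo compound to an alkene.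

The right side of the arrow is a single molecule, `C[C@@H:6]1[N:7]=[N:2][CH2:4][C@H:9]1C1CCCC1`, with a new five-membered ring running through C6, N7, N2, C4 and C9. Two bonds must form to close it: C4-C9 and N7-C6. C9-C6 drops to a single bond, and C4-N2 drops to a single bond. The methyl group stays on C6 and the cyclopentyl ring stays on C9. That much is bookkeeping, and it puts a price on nothing.

Any price has to come with its terms. Unless the sentence names something else, read every energy as electronic energy at B3LYP-D3(BJ)/def2-SVP in the gas phase and every barrier as measured from the complex of the two partners. For the bonds, bond orders are Wiberg bond orders in the IAO basis and charges are IAO charges.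

Where does the transition state lie? The transition state is reached at 37% of the stretch of the path in which the bonds change. What stands between C4 and C9 there, and between N7 and C6? Once 37% of the stretch of the path in which the bonds change lies behind, the electronic energy at B3LYP-D3(BJ)/def2-SVP in the gas phase has come to 20.0 kcal/mol above the complex of the two partners; C4-C9 measures 2.25 Å (bond order 0.35), N7-C6 measures 2.30 Å (0.29). Does that per cent also say how far the bond changes have come? Judged by how far the bond changes have come at the transition state, 32% on average (under 40% early, over 60% late), the transition state is early; the per cent of the stretch says where it lies on the way, which is another measure.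

How high is the barrier at each of two levels? The calculation gives a barrier of 20.0 kcal/mol at B3LYP-D3(BJ)/def2-SVP in the gas phase, in electronic energy, above the complex of the two partners. Beside it stands a barrier of 22.5 kcal/mol at ωB97M-V/def2-TZVP//B3LYP-D3(BJ)/def2-SVP in the gas phase, in electronic energy, above the complex of the two partners.

The path has a single stage. What do C4-C9 and N7-C6 measure once the stretch has almost run out? Once 98% of the stretch of the path in which the bonds change lies behind, the electronic energy at B3LYP-D3(BJ)/def2-SVP in the gas phase has come to 20.1 kcal/mol below the complex of the two partners; C4-C9 measures 1.59 Å (bond order 0.96), N7-C6 measures 1.67 Å (0.88).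

From the point at 98% of that stretch the energy has 8.7 kcal/mol yet to fall to the minimum at the product end of the path. The calculation assigns the step a reaction energy of -28.8 kcal/mol at B3LYP-D3(BJ)/def2-SVP in the gas phase, in electronic energy, between the minima at the two ends of the path.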